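The groups at the reacting atoms can be read directly from the reaction as drawn: `C[C:5](=[O:1])[C:7](C(F)(F)F)=[C:2]=[O:4].C[C:8]#[CH:6]>>C[c:5]1[o:1][c:8](C)[cH:6][c:2](=[O:4])[c:7]1C(F)(F)F`. As drawn, from left to right, this step is a [4+2] cycloaddition of an alpha-oxoketene with an alkyne to a 4H-pyran-4-one.

The oxoketene `C[C:5](=[O:1])[C:7](=[C:2]=[O:4])C(F)(F)F` offers a chain of four reacting atoms: O1, C5, C7 and C2. O1 stands at one end of this chain as the oxygen of a ketone. C5 is the ketone carbon; it carries a methyl group and is double-bonded to O1. C7, the next atom along, carries the trifluoromethyl group and is double-bonded to C2. C2 is the ketene carbon, with no substituent of its own: its only neighbours are C7 and O4, and it is double-bonded to both. The alkyne `[CH:6]#[C:8]C` offers two reacting atoms, C8 and C6, joined by a triple bond. C8 carries a methyl group, and C6 carries a hydrogen, so the two ends of the alkyne are different.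

Two bonds form in this step, O1-C8 and C2-C6. The ketone oxygen thus joins the methyl-bearing carbon of the alkyne, and the ketene carbon joins the hydrogen-bearing one. As drawn, no bond breaks; the remaining changes are changes of bond order along the chain and in the alkyne. O1-C5 drops to a single bond. C5-C7 rises to a double bond. C7-C2 drops to a single bond. C8-C6 drops to a double bond. C2-O4 is drawn as a double bond on both sides of the arrow, in the ketene and again in the product.

The product `C[c:8]1[cH:6][c:2](=[O:4])[c:7](C(F)(F)F)[c:5](C)[o:1]1` has a ring of six atoms, in the order O1, C8, C6, C2, C7, C5. Every group stays on the atom that carried it in the starting molecules. The two methyl groups stand on C5 and C8, the two ring neighbours of O1. C6 keeps its hydrogen and lies between C8 and C2. C2 holds O4 outside the ring, and the trifluoromethyl group on C7 stands between the ring positions C2 and C5.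

Energies are electronic, at B3LYP-D3(BJ)/def2-SVP in the gas phase, counted from the complex of the two partners; how far a bond has come means the share made of its change in Wiberg bond order between the path's two ends. This step's barrier is 18.7 kcal/mol and its reaction energy -56.2 kcal/mol. The saddle point in numbers: O1-C8 2.36 Å (bond order 0.10) and C2-C6 1.97 Å (bond order 0.40). The 286 steps of its class, computed alike, have a median of 24% for how far the two forming bonds have come at the saddle point, and eight of ten lie between 15% and 27%; here it is 23% on the mean: this step lies inside that span. Up to a reaction energy of -58.4 kcal/mol, their median, these steps make up the more downhill half, with saddle points at a median of 23%; the other half at 25%: in this class the bonds have come less far at the saddle points of the more downhill steps; this step is of the less downhill half. Three classes, computed alike and ordered by their median reaction energies, each with that median and, behind it, the median of how far the bonds have come at its saddle points: this step's own class, 286 steps: -58.4 kcal/mol, 24%; 70 steps of the kind a 1,3-dipolar cycloaddition of a nitrone to an imine: -11.9 kcal/mol, 44%; 39 steps of the kind a loss of carbon dioxide from a 4-alkylidene beta-lactone to an allene: -3.5 kcal/mol, 61%. Of every 100 steps of this step's class 0 have the bond in O1-C8's place further along at the saddle point, 66 the one in C2-C6's place, and in 34 the two are level or no call can be made; in this step C2-C6 is the further along. Eight of ten or more of the steps of this step's class keep within 9 points of its median; allow for as much on a next step of the class; less far the more downhill that next step is.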